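Two bonds have to be made in `[Cl:9][C:1][Cl:2].CC(C)(C)[C:6]#[CH:8]>>CC(C)(C)[C:6]1=[CH:8][C@@:1]1([Cl:9])[Cl:2]`: C1-C8 and C1-C6. Neither of them exists in the reactants. Nothing has to be broken outright. C8-C6 is a triple bond on the left of the arrow and drops to a double bond on the right. Cl9-C1 and C1-Cl2 are drawn as single bonds on both sides.

What does each partner bring? `[Cl:9][C:1][Cl:2]` is dichlorocarbene: C1 carries Cl9 and Cl2 and nothing else, so it has two neighbours as drawn and no formal charge. `[CH:8]#[C:6]C(C)(C)C` is a terminal alkyne: C8 carries one hydrogen, and C6 carries the tert-butyl group, a quaternary carbon with three methyl groups.

Where does C1 end up? In `CC(C)(C)[C:6]1=[CH:8][C:1]1([Cl:9])[Cl:2]` it is joined to four atoms: Cl9, Cl2, C6 and C8. Both chlorines stay on it.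

What becomes of the alkyne carbons? C6 keeps the tert-butyl group and C8 keeps its hydrogen. Each of them has C1 as a new neighbour, and C8-C6 stands as the double bond of the product.

What ring results? The product as drawn is a cyclopropene, with a three-membered ring. Its ring atoms are C1, C6 and C8, and C1 is the one ring carbon outside the double bond.

What stays untouched? The tert-butyl group takes part in none of the bond changes as drawn, and the hydrogen stays on C8. Two molecules enter, one leaves, and every atom of both partners stands in the product.

No structure was relaxed in a solvent: each number there rests on single points at the gas-phase geometries and is set against the gas phase; energies are electronic, at B3LYP-D3(BJ)/def2-SVP, the barrier counted from the complex of the two partners; 0.5 kcal/mol or less counts as about the same.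

The calculation finds a barrier of 2.8 kcal/mol in the gas phase for this step.

The conductor-like model raises the barrier by 0.4 kcal/mol in acetonitrile and raises it by 0.3 kcal/mol in toluene: both count as about the same as in the gas phase.

SMD lowers the barrier by 0.2 kcal/mol in acetonitrile and lowers it by 0.5 kcal/mol in toluene: both count as about the same as in the gas phase.

Between the conductor-like model and SMD the barrier differs most for toluene: by 0.8 kcal/mol, SMD's being the lower.

The charges are IAO charges.

The labelled atoms are C1, Cl9 and Cl2 of the carbene and C6 and C8 of the alkyne: at them C1-C8 and C1-C6 form and C8-C6 drops to a double bond.

Signs aside, the labelled atoms bear 0.15 e less charge at the transition state than at the reactant end of the path.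

In every 100 steps computed alike whose labelled atoms bear over 0.10 e less charge, signs aside, at the transition state, acetonitrile in the conductor-like model lowers the barrier in 31, raises it in 33 and leaves it about the same in 36: this step belongs to the 36 with about the same barrier; in SMD acetonitrile leaves this step's barrier about the same.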